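What does this ring with an amino group on it do when it opens, bond by bond, and how do I read the barrier of that step?

Good question, and we can take it slowly, one atom at a time, starting with the groups at the reacting atoms in `N[C@H:9]1[CH:6]=[CH:4][CH2:1]1>>N/[CH:9]=[CH:6]/[CH:4]=[CH2:1]`: C9 bears the amino group and one hydrogen, C6 and C4 bear one hydrogen each, and C1 bears two hydrogens.

The step drawn here, read from left to right, is an electrocyclic ring opening of a cyclobutene.

Now look at the reactant, `N[C@H:9]1[CH:6]=[CH:4][CH2:1]1`, on its own. It holds a four-membered ring of carbon atoms, which you can trace from C9 to C6, on to C4, on to C1 and back to C9. The ring contains one double bond, C6-C4, and the bond across the ring from it is the single bond C9-C1. So the amino group sits on a ring carbon next to the double bond, and C1 is the ring's methylene carbon. C9 is the one stereocentre in the molecule, with the amino group, a hydrogen, C6 and C1 around it.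

Next, compare the two sides of the arrow, one bond at a time. C9-C1 breaks, and the ring opens there. C9-C6 rises to a double bond. C4-C1 rises to a double bond. C6-C4 drops to a single bond. Every hydrogen stays on its carbon, and the amino group stays on C9.

What is new in the product, `[CH2:1]=[CH:4]/[CH:6]=[CH:9]/N`, is an open chain with two double bonds. C9 now bears a double bond to C6, drawn with the amino group and C4 trans across it, and the stereocentre is gone. C1 now ends the chain as a methylene group doubly bonded to C4.

In this class one molecule passes through the saddle point; level, geometries and harmonic frequencies: B3LYP-D3(BJ)/def2-SVP; an ideal gas, 298.15 K, 1 atm; barriers count from the reactant at its lowest located minimum.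

The Gibbs free energy of activation is the electronic barrier plus the changes in zero-point energy and thermal enthalpy, plus the entropy term, which is minus the temperature times the change in entropy.

20.9 kcal/mol in electronic energy, 19.2 kcal/mol in free energy: a correction of -1.7 kcal/mol.

208 reactions of the class are counted: their median correction is -1.8 kcal/mol, and four of five run from -2.5 kcal/mol to -1.3 kcal/mol; here it lies inside that range.

A margin of 0.7 kcal/mol around the electronic barrier less 1.8 kcal/mol took in at least four in five of these reactions: keep it for a further reaction.

Here: 20.9 kcal/mol less 1.8 kcal/mol leaves 19.1 kcal/mol, against 19.2 kcal/mol computed: 0.1 kcal/mol apart, inside the margin.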